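Take the left side of this drawing to begin with: `CC(=O)N(C)[C:6]1=[CH:8][C@H:7](C)[O:4][C:5](=O)[CH2:1]1>>CC(=O)N(C)[C:6](/[CH:8]=[CH:7]\C)=[CH2:1].O=[C:5]=[O:4]`. The ring has six atoms, one of them an oxygen. C6 carries an amide nitrogen, which has a methyl and an acetyl group on it, and C6 is double-bonded to C8. C7 carries a methyl group and the ring oxygen O4. C5 is the carbonyl carbon, joined to O4 and to the ring methylene C1, and C1 closes back to C6.

As drawn, from left to right, this step is a retro-hetero-Diels-Alder loss of carbon dioxide from a 3,6-dihydro-2-pyranone to a diene.

Two bonds break, C1-C5 and C7-O4. C1-C6 rises to a double bond, and so does C8-C7, while C6-C8 drops to a single bond. O4-C5 rises to a double bond in the carbon dioxide. The amide nitrogen stays on C6 and the methyl group stays on C7, both now on the diene.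

Anyone who wants this diene has two questions. How high is the barrier, and how far does the number differ from level to level? The saddle point and the minima on both sides were optimised at B3LYP-D3(BJ)/def2-SVP, and every other level here is a single point on those geometries. The level is B3LYP-D3(BJ)/def2-SVP in the gas phase and the energies are given in electronic energy, unless something else is named; a barrier is counted from the reactant at its lowest located minimum.

For this step the calculation finds a barrier of 36.3 kcal/mol in electronic energy above the reactant at its lowest located minimum at B3LYP-D3(BJ)/def2-SVP in the gas phase. The two sides of the reaction are separated by a reaction energy of 4.3 kcal/mol in electronic energy between the separate, relaxed molecules of the two sides at B3LYP-D3(BJ)/def2-SVP in the gas phase.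

What does the same saddle point cost at the next level? The answer is a barrier of 38.1 kcal/mol in electronic energy above the reactant at its lowest located minimum at B3LYP/def2-SVP//B3LYP-D3(BJ)/def2-SVP in the gas phase. For the whole step there is a reaction energy of 1.7 kcal/mol in electronic energy between the separate, relaxed molecules of the two sides at B3LYP/def2-SVP//B3LYP-D3(BJ)/def2-SVP in the gas phase. How far is that barrier from the number we started with? Going from B3LYP-D3(BJ)/def2-SVP to B3LYP/def2-SVP//B3LYP-D3(BJ)/def2-SVP, in electronic energy in the gas phase, raises the barrier, counted from the reactant at its lowest located minimum, by 1.7 kcal/mol.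

Two levels remain. Starting with the first of them, the saddle point comes out at a barrier of 46.1 kcal/mol in electronic energy above the reactant at its lowest located minimum at M06-2X/6-31G(d)//B3LYP-D3(BJ)/def2-SVP in the gas phase. The step as a whole carries a reaction energy of 10.7 kcal/mol in electronic energy between the separate, relaxed molecules of the two sides at M06-2X/6-31G(d)//B3LYP-D3(BJ)/def2-SVP in the gas phase. And against the starting number? Going from B3LYP-D3(BJ)/def2-SVP to M06-2X/6-31G(d)//B3LYP-D3(BJ)/def2-SVP, in electronic energy in the gas phase, raises the barrier, counted from the reactant at its lowest located minimum, by 9.7 kcal/mol.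

The second of the pair puts the saddle point at a barrier of 43.1 kcal/mol in electronic energy above the reactant at its lowest located minimum at M06-2X/6-311+G(d,p)//B3LYP-D3(BJ)/def2-SVP in the gas phase. For the whole step it has a reaction energy of 4.7 kcal/mol in electronic energy between the separate, relaxed molecules of the two sides at M06-2X/6-311+G(d,p)//B3LYP-D3(BJ)/def2-SVP in the gas phase. One last look at the starting number: going from B3LYP-D3(BJ)/def2-SVP to M06-2X/6-311+G(d,p)//B3LYP-D3(BJ)/def2-SVP, in electronic energy in the gas phase, raises the barrier, counted from the reactant at its lowest located minimum, by 6.8 kcal/mol.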